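`ClC1C(=O)O/C(=C\c2cc(Br)c([c:5]c2)OC[CH:8]=[CH2:2])C=1c1cc(c(c(Br)c1)O)Br`

The bonds to look at are C8-C5 and C2-C8, in `ClC1C(=O)O/C(=C\c2cc(Br)c([c:5]c2)OC[CH:8]=[CH2:2])C=1c1cc(c(c(Br)c1)O)Br>>O1C(=O)C(=C(c2cc(Br)c(c(c2)Br)O)/C1=C/c1c[c:5]2c(c(c1)Br)OC[C@H:8]2[CH2:2])Cl`.

The change drawn is a closure of a five-membered ring by an aryl radical on an allyl group.

Which bonds change as drawn? C8-C5 forms, and C2-C8 falls to a single bond.

Which groups stand on or beside the reacting atoms? C5 is the aryl carbon with the open valence, and one of its ring neighbours carries the oxygen of the allyl group. C8 is the inner alkene carbon of that group, and C2 is its terminal methylene. A bromine stands on the other side of the oxygen-bearing carbon, and the chlorinated lactone unit is attached to the ring carbon opposite the oxygen.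

What does the product contain? It has a new five-membered ring, made of two aryl carbons, the oxygen and two carbons of the former allyl group. C2 stands outside that ring as a methylene with the open valence.

How far apart are C8 and C5 at the saddle point, and how does C2-C8 look there? The calculation places C8-C5 at 2.34 Å at the saddle point, beside C2-C8 measuring 1.34 Å at the saddle. For comparison, the reactant has C2-C8 of length 1.32 Å at the reactant end. The product has C2-C8 of length 1.48 Å at the product end, together with C8-C5 measuring 1.52 Å at the path's product end.

How high does the barrier lie, and where does the step finish in energy?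

The source of both energies and geometries is a neural network potential named OrbMol v2. Throughout, barriers count from the minimum on the reactant side, as gas-phase electronic energy.

This step has a 2.2 kcal/mol barrier. Beside it stands a reaction energy that comes to -34.7 kcal/mol from the first minimum to the last. The barrier is that of one initial conformer. The potential stands in for ωB97M-V with def2-TZVPD.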